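Which groups sit on and next to the reacting atoms in `O=Cc1cn[c:4]([N:7]=[N+:6]=[N-:2])[n:3]c1>>O=Cc1cn[c:4]2[n:7][n:6][n:2][n:3]2c1`? The reactant `[N-:2]=[N+:6]=[N:7][c:4]1ncc(C=O)c[n:3]1` is a pyrimidine ring. C4 stands in that ring between N3 and the other ring nitrogen, and it bears the azide group through N7. The azide chain runs N7, N6, N2, with the formal plus charge on N6 and the formal minus charge on N2. A formyl group sits on the ring carbon opposite C4. N3 carries no substituent and has a free place for a new bond.

The step drawn here, read from left to right, is an azide-tetrazole ring closure.

Which bonds change? N3-N2 forms: the end nitrogen of the azide chain binds to the ring nitrogen next to C4. C4-N7 gains double-bond character.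

What is new in the product? `O=Cc1cn[c:4]2[n:7][n:6][n:2][n:3]2c1` has a five-membered ring of C4, N7, N6, N2 and N3, fused to the six-membered ring along C4-N3. N3 now bears three ring bonds, and the formal charges of the azide are gone.

Both barriers are electronic energies in the gas phase, counted from the reactant at its lowest located minimum, on geometries from B3LYP-D3(BJ)/def2-SVP.

The barrier of this step: 27.8 kcal/mol at M06-2X/def2-TZVP; 24.3 kcal/mol at ωB97M-V/def2-TZVP; the move, -3.5 kcal/mol.

The median move among 430 steps of its class computed alike is -3.4 kcal/mol; eight of ten of those steps lie between -3.6 kcal/mol and -2.9 kcal/mol: this step lies inside that span.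

Take the barrier at M06-2X/def2-TZVP of a next step computed alike and add the median of its class; the barrier at ωB97M-V/def2-TZVP should lie within 0.5 kcal/mol of that: among the steps counted the allowance covered eight of ten or more.

With nothing added this step's barriers at M06-2X/def2-TZVP and at ωB97M-V/def2-TZVP lie 3.5 kcal/mol apart; once the median is added the distance is 0.1 kcal/mol (the sum: 24.4 kcal/mol): within the allowance.

The 430 steps counted include this step.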